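Which bonds have to be made and broken in `C[N+:2](=[CH2:3])[C-:7](C(F)(F)F)[C:9](CC#N)=[O:6]>>C[N:2]1[CH2:3][O:6][C:9](CC#N)=[C:7]1C(F)(F)F`?

As drawn, from left to right, this step is a ring closure of an acyl azomethine ylide to a 4-oxazoline.

Which atoms are newly joined? Only one pair: C3-O6 forms. Every pair of atoms bonded on the reactant side is still bonded on the product side, so no bond is lost outright.

What is gone, then? Two double bonds of the reactant are gone. N2-C3 drops to a single bond, and C9-O6 drops to a single bond. A new double bond stands in their place: C7-C9 rises to a double bond.

What is the molecule on the left? It is an open chain with two formal charges, a positive one on N2 and a negative one on C7. The two ends that meet are C3, a methylene carbon, and O6, the carbonyl oxygen on C9.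

What is the molecule on the right? It is a neutral five-membered ring with one nitrogen and one oxygen among its ring atoms. O6 now has two single bonds, to C3 and to C9, as an ether oxygen.

What sits at the reacting atoms? The methyl group stands on N2, the trifluoromethyl group on C7 and the cyanomethyl group on C9.

Throughout this class one molecule becomes another; the two reaction energies told here are taken between the reactant and the product, each at its lowest located minimum, as the product side's energy less the reactant side's; geometries, harmonic frequencies and energies are all computed at B3LYP-D3(BJ)/def2-SVP in the gas phase.

This step's reaction energy: -7.8 kcal/mol in electronic energy, -6.8 kcal/mol with zero-point energy; the correction is +1.0 kcal/mol.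

Every vibration keeps some energy even at absolute zero, its zero-point energy, and the correction is the change of that energy; no molecule is gained or lost here, so the correction reflects stiffer or softer vibrations, not more or fewer of them.

Leaving the class aside and counting all 17,607 computed steps in which one molecule becomes another, none larger than 26 non-hydrogen atoms, the corrections have their median at 0.0 kcal/mol; -0.9 kcal/mol to +1.9 kcal/mol holds four in five; so the rule by the count of molecules reads, for a step of no known class: its electronic reaction energy unchanged, with 1.9 kcal/mol as the margin.

Among 55 counted steps of this class the median correction is +1.1 kcal/mol; +0.9 kcal/mol to +1.3 kcal/mol holds four in five; the step told here stands inside that range.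

The reaction energy with zero-point energy of a further step of this class is estimated as its electronic reaction energy plus 1.1 kcal/mol, the margin being 0.2 kcal/mol (how far that range reaches from its median: at least four in five of the counted steps stay within that margin); the two margins come from how far the corrections scatter; the error of the level itself is in neither.

On this step the rule by the count of molecules adds nothing: -7.8 kcal/mol against -6.8 kcal/mol computed, 1.0 kcal/mol apart, inside the count's margin of 1.9 kcal/mol.

By the class's rule the estimate is -7.8 kcal/mol plus 1.1 kcal/mol, or -6.7 kcal/mol: a gap of 0.1 kcal/mol to the computed -6.8 kcal/mol, inside that rule's margin of 0.2 kcal/mol; on this step the class's rule is the closer of the two.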